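What exactly happens to the atoms when this nitrile ylide meets this aldehyde, and what does the calculation say about the step?

Look at the groups in `CC[C:4]#[N+:1][CH2-:9].C[CH:3]=[O:8]>>CC[C:4]1=[N:1][CH2:9][O:8][C@H:3]1C`: an ethyl group sits on C4, and C3 carries a methyl group and a hydrogen. As drawn, from left to right, this step is a 1,3-dipolar cycloaddition of a nitrile ylide to a carbonyl group.

The ylide `[CH2-:9][N+:1]#[C:4]CC` has the chain C4, N1, C9: C4 is triple-bonded to N1, which bears the positive charge, and C9 is a methylene end with the negative charge. The partner `C[CH:3]=[O:8]` is acetaldehyde, with its double bond between C3 and O8. The product side holds one uncharged molecule, `CC[C:4]1=[N:1][CH2:9][O:8][C@H:3]1C`. Its ring has five members, one nitrogen and one oxygen among them. C4-C3 is a new bond, and C9-O8 is a new bond. C3-O8 drops to a single bond. The carbon-nitrogen triple bond of the ylide is a double bond in the product. C3 is drawn with a defined configuration, and C9 is now a methylene group between nitrogen and oxygen.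

The energies are electronic, in the gas phase; by reaction energy is meant the difference between the separate, relaxed molecules of the two sides; the geometries come from B3LYP-D3(BJ)/def2-SVP and stay the same at both levels. For this step the calculation gives a reaction energy of -61.8 kcal/mol at M06-2X/def2-TZVP and of -63.1 kcal/mol at ωB97M-V/def2-TZVP, a shift of -1.3 kcal/mol. Among the 51 steps counted for this class, the shift has its median at -1.4 kcal/mol; -1.8 kcal/mol to -1.0 kcal/mol holds eight of ten; this step, one of those counted, lies inside that span. With a further step of this class in hand, the reaction energy at ωB97M-V/def2-TZVP is estimated as the one at M06-2X/def2-TZVP less 1.4 kcal/mol; the margin is 0.4 kcal/mol, as far as that span reaches from the median; the margin tells how well the one level can stand in for the other in this class, not how accurate either is. For this step the rule yields -61.8 kcal/mol less 1.4 kcal/mol, that is -63.2 kcal/mol, where ωB97M-V/def2-TZVP gives -63.1 kcal/mol, 0.1 kcal/mol away, inside the margin.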